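`C/[CH:4]=[CH:7]/[N-:2][N+:9]#[C:6]C1CC1`

I start with C6-C4, the one bond that has to form in `C/[CH:4]=[CH:7]/[N-:2][N+:9]#[C:6]C1CC1>>C[C@@H:4]1[CH:7]=[N:2][N:9]=[C:6]1C1CC1`. As drawn, no bond breaks outright. C7-C4 drops to a single bond. N2-C7 rises to a double bond. C6-N9 is drawn triple on the left and double on the right. The formal charges on N2 and N9 are gone in the product. C4, C7, N2, N9 and C6 end up in a five-membered ring. The methyl group stays on C4 and the cyclopropyl group stays on C6. As drawn, from left to right, this step is a 1,5-electrocyclisation of an N-vinyl nitrile imine.

I fix the geometry now. The saddle point and the minima on both sides were optimised at B3LYP-D3(BJ)/def2-SVP. Every other level is a single point on those structures. Energies are given in electronic energy at B3LYP-D3(BJ)/def2-SVP in the gas phase and a barrier is counted from the reactant at its lowest located minimum, unless something else is named. Two things are open. How far does each other level shift the barrier, and in which direction? What does each level give for the whole step?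

I take the shifts one at a time. Three of the five other levels share a functional, so I go through them one basis set after another. I begin with this one: in electronic energy in the gas phase, the change from B3LYP-D3(BJ)/def2-SVP to M06-2X/6-31G(d)//B3LYP-D3(BJ)/def2-SVP lowers the barrier, counted from the reactant at its lowest located minimum, by 1.8 kcal/mol. The second basis set comes next: in electronic energy in the gas phase, the change from B3LYP-D3(BJ)/def2-SVP to M06-2X/6-311+G(d,p)//B3LYP-D3(BJ)/def2-SVP lowers the barrier, counted from the reactant at its lowest located minimum, by 1.8 kcal/mol. Then the third: in electronic energy in the gas phase, the change from B3LYP-D3(BJ)/def2-SVP to M06-2X/def2-TZVP//B3LYP-D3(BJ)/def2-SVP moves the barrier, counted from the reactant at its lowest located minimum, by 0.4 kcal/mol: the two values count as about the same. Two levels with other functionals remain. I take this one now: in electronic energy in the gas phase, the change from B3LYP-D3(BJ)/def2-SVP to ωB97X-D/6-311+G(d,p)//B3LYP-D3(BJ)/def2-SVP lowers the barrier, counted from the reactant at its lowest located minimum, by 2.9 kcal/mol. That leaves the fifth: in electronic energy in the gas phase, the change from B3LYP-D3(BJ)/def2-SVP to ωB97M-V/def2-TZVP//B3LYP-D3(BJ)/def2-SVP lowers the barrier, counted from the reactant at its lowest located minimum, by 4.4 kcal/mol.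

Now I want the barriers themselves, in the same sequence. My starting point is a barrier that comes to 16.8 kcal/mol in electronic energy above the reactant at its lowest located minimum at B3LYP-D3(BJ)/def2-SVP in the gas phase. The first single point carries a barrier that comes to 15.0 kcal/mol in electronic energy above the reactant at its lowest located minimum at M06-2X/6-31G(d)//B3LYP-D3(BJ)/def2-SVP in the gas phase. The second carries a barrier that comes to 15.0 kcal/mol in electronic energy above the reactant at its lowest located minimum at M06-2X/6-311+G(d,p)//B3LYP-D3(BJ)/def2-SVP in the gas phase. The third has a barrier that comes to 16.4 kcal/mol in electronic energy above the reactant at its lowest located minimum at M06-2X/def2-TZVP//B3LYP-D3(BJ)/def2-SVP in the gas phase. The fourth has a barrier that comes to 13.9 kcal/mol in electronic energy above the reactant at its lowest located minimum at ωB97X-D/6-311+G(d,p)//B3LYP-D3(BJ)/def2-SVP in the gas phase. The fifth closes the row with a barrier that comes to 12.4 kcal/mol in electronic energy above the reactant at its lowest located minimum at ωB97M-V/def2-TZVP//B3LYP-D3(BJ)/def2-SVP in the gas phase.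

That leaves the whole step, from the open chain to the ring. I begin again at the geometry's own level, with a reaction energy that comes to -36.3 kcal/mol in electronic energy between the reactant and the product, each at its lowest located minimum at B3LYP-D3(BJ)/def2-SVP in the gas phase. The first single point carries a reaction energy that comes to -46.9 kcal/mol in electronic energy between the reactant and the product, each at its lowest located minimum at M06-2X/6-31G(d)//B3LYP-D3(BJ)/def2-SVP in the gas phase. The second carries a reaction energy that comes to -45.5 kcal/mol in electronic energy between the reactant and the product, each at its lowest located minimum at M06-2X/6-311+G(d,p)//B3LYP-D3(BJ)/def2-SVP in the gas phase. The third has a reaction energy that comes to -43.3 kcal/mol in electronic energy between the reactant and the product, each at its lowest located minimum at M06-2X/def2-TZVP//B3LYP-D3(BJ)/def2-SVP in the gas phase. The fourth has a reaction energy that comes to -46.6 kcal/mol in electronic energy between the reactant and the product, each at its lowest located minimum at ωB97X-D/6-311+G(d,p)//B3LYP-D3(BJ)/def2-SVP in the gas phase. The fifth closes this row with a reaction energy that comes to -48.8 kcal/mol in electronic energy between the reactant and the product, each at its lowest located minimum at ωB97M-V/def2-TZVP//B3LYP-D3(BJ)/def2-SVP in the gas phase.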